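`C/[N:1]=[C:2](\CC#N)[O:3][C:7](C)=O`

N1-C7 and O3-C7 are the bonds to be made and broken in `C/[N:1]=[C:2](\CC#N)[O:3][C:7](C)=O>>C[N:1]([C:2](CC#N)=[O:3])[C:7](C)=O`. The step drawn here, read from left to right, is a Mumm rearrangement. Each side is a single open-chain molecule, and the two are isomers. On the left, C7 is the carbonyl carbon of an acetyl group, and that group is held through O3, which is bonded to C2. C2 is double-bonded to N1 and bears a cyanomethyl group, while N1 bears a methyl group. As drawn, the methyl group and the cyanomethyl group stand on the same side of the C2-N1 double bond, and O3 stands across from the methyl group. On the right is an imide, with N1 carrying two acyl groups: the acetyl group through C7 and the cyanoacetyl group through C2. N1-C7 is the new bond on the product side. O3-C7 is lost, and the acetyl group has passed from O3 to N1 within the one molecule. C2-N1 drops to a single bond. C2-O3 rises to a double bond, and O3 ends up as a carbonyl oxygen with no bond to C7. A single level serves throughout, B3LYP-D3(BJ)/def2-SVP in the gas phase, for geometries and harmonic frequencies too; for both reaction energies the reactant side's energy is taken off the product side's: a difference between the reactant and the product, each at its lowest located minimum; throughout this class one molecule becomes another; each species counts as an ideal gas at 1 atm, 298.15 K. This step's reaction energy: -18.9 kcal/mol in electronic energy, -17.0 kcal/mol in free energy; the correction is +1.9 kcal/mol. By itself the entropy term is +1.1 kcal/mol: no molecule is gained or lost, so little free motion is traded for vibration or back; the remaining +0.8 kcal/mol of the correction comes from zero-point energy and thermal enthalpy. Across all classes, over 14,077 computed steps in which one molecule becomes another (none larger than 26 non-hydrogen atoms), around a median of 0.0 kcal/mol, four in five of the corrections lie from -1.7 kcal/mol to +2.8 kcal/mol; without a class to go by, the estimate is the electronic reaction energy itself, give or take 2.8 kcal/mol. Among 147 counted steps of this class the median correction is +1.7 kcal/mol; +1.0 kcal/mol to +2.3 kcal/mol holds four in five; this step's own correction lies inside that range. With the class known, add 1.7 kcal/mol to a further step's electronic reaction energy to get the one in free energy, with a margin of 0.7 kcal/mol, as far as that range reaches from the median; it is the correction's spread that the margin measures: how accurate the reaction energy is at this level is another matter. On this step the coarser rule adds nothing: -18.9 kcal/mol against -17.0 kcal/mol computed, 1.9 kcal/mol apart, inside the coarser rule's margin of 2.8 kcal/mol. The class's rule, worked likewise: -18.9 kcal/mol plus 1.7 kcal/mol gives -17.2 kcal/mol, 0.2 kcal/mol from the computed -17.0 kcal/mol, inside the class's margin of 0.7 kcal/mol; of the two the class's rule lands nearer.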